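`c1cncc(-[c:4]2[cH:3][cH:1][c:7]([O:5][CH2:13][CH:6]=[CH2:11])[cH:9][cH:8]2)c1`

Two bonds carry this step, with C1-C11 to be made and O5-C13 to be broken, as drawn here: `c1cncc(-[c:4]2[cH:3][cH:1][c:7]([O:5][CH2:13][CH:6]=[CH2:11])[cH:9][cH:8]2)c1>>c1cncc([C:4]2=[CH:3][C@@H:1]([CH2:11][CH:6]=[CH2:13])[C:7](=[O:5])[CH:9]=[CH:8]2)c1`. The starting material is an allyl aryl ether. Its benzene ring carries the oxygen O5 on C7 and, across the ring on C4, a pyridine ring. The allyl chain runs from O5 through the methylene carbon C13 to C6 and on to the terminal alkene carbon C11. C1 is a ring carbon bonded to C7, with one hydrogen on it. So the allyl group leaves the oxygen and lands on that neighbouring ring carbon, and it lands by its other end: C11 bonds to C1, and C13, the carbon that held the oxygen, ends up as the new terminal alkene carbon. The chain swaps its alkene: C13-C6 rises to a double bond and C6-C11 drops to a single bond. On the ring side the oxygen ends as a ketone: C7-O5 rises to a double bond and C1-C7 drops to a single bond. C1 keeps its hydrogen and takes on the allyl group, which makes it a saturated carbon and a stereocentre. The remaining ring carbons sort themselves into two alkenes: C3-C4 rises to a double bond, C8-C9 rises to a double bond and C1-C3 drops to a single bond. The pyridine ring is the same on both sides. This is a Claisen rearrangement, and the step ends at the dienone, with no proton moving in it. At the transition state C1, C7, O5, C13, C6 and C11 form a ring of six atoms in a chair, and C1-C3, C3-C4 and C8-C9 lie outside that ring. What does it cost to get over that saddle point?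

Each number in a solvent rests on single points at the gas-phase geometries, in electronic energy at B3LYP-D3(BJ)/def2-SVP, and is set against the gas phase; the barrier is counted from the minimum at the reactant end of the path; up to 0.5 kcal/mol counts as about the same. For this step the calculation finds a barrier of 34.3 kcal/mol in the gas phase. In acetonitrile the conductor-like model lowers the barrier by 1.8 kcal/mol and SMD lowers it by 1.2 kcal/mol. In toluene the conductor-like model lowers the barrier by 0.9 kcal/mol and SMD lowers it by 0.6 kcal/mol. Acetonitrile leaves the barrier 0.9 kcal/mol below where toluene leaves it, both in the conductor-like model. By charge is meant the IAO charge. The labelled atoms are the ring carbons C1, C3, C4, C7, C8 and C9, the oxygen O5 and the allyl carbons C13, C6 and C11, and the bonds that change at them are C1-C11, O5-C13, C7-O5, C13-C6, C1-C7, C6-C11, C1-C3, C3-C4 and C8-C9. Signs aside, the labelled atoms bear 0.20 e more charge at the transition state than at the reactant end of the path. Of every 100 steps computed alike whose labelled atoms bear over 0.10 e more charge, signs aside, at the transition state, acetonitrile in the conductor-like model lowers the barrier in 64, leaves it about the same in 20 and raises it in 16: this step is one of the 64 with the lower barrier; in SMD acetonitrile lowers this step's barrier.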